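The forecaster could see the two reactants, `C[C:2](N)=[O:6]` and `C[CH:7](C)[OH:3]`, the single product `C[C@:2](N)([O:6][CH:7](C)C)[OH:3]`, and the list of bonds that change. It could see the method and the medium, and it could see no energy, no distance and no bond order from the calculation.

The drawn structures fix the bookkeeping. O3-C2 forms, C7-O6 forms and C7-O3 breaks. The double bond drawn in the amide, C2-O6, drops to a single bond in the product. In the reactant alcohol O3 carries its hydrogen and the isopropyl carbon C7. In the product O3 is a hydroxyl group on C2, and C7 is bonded to O6. The four reacting atoms C2, O6, C7 and O3 make up a ring of four atoms at the transition state.

From these structures the forecaster reasoned toward the barrier. The forecaster pictured C7 as partly bonded to both oxygens within the small ring, and it expected a poor, side-on alignment there. The forecaster argued that a secondary carbon bearing two methyl groups would be reluctant to adopt such a geometry. The forecaster judged C2 to be a poor electrophile because the amino group should donate into the carbonyl group. It reasoned that attack by a neutral alcohol oxygen would be difficult, and that no proton relay would ease it. A very high barrier was therefore expected.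

On the position of the transition state, the forecaster reasoned that the product would give up both the carbonyl double bond and the amide conjugation. It therefore expected the product to lie above the reactants, and it expected a late transition state that would look like the product. On the distances, the forecaster thought that addition to C2 would be the more advanced event. O3-C2 should then be like a stretched single bond. The forecaster expected C7-O6, the alkyl transfer component, to be longer and less developed.

The geometry of the saddle point comes next. The calculation gives 1.54 Å for O3-C2 and 2.41 Å for C7-O6 and 2.19 Å for C7-O3 at the transition state. A word on definitions is needed for what follows: bond orders are Wiberg bond orders in the IAO basis and charges are IAO charges, at B3LYP-D3(BJ)/def2-SVP on the data set's geometries. The calculation finds an O3-C2 bond order of 0.74 at the transition state, a C7-O6 bond order of 0.30 and a C7-O3 bond order of 0.26. The carbonyl bond shows a C2-O6 bond order of 1.23. On how much of its change each new bond has made: O3-C2 has made 76% of its change in bond order, and C7-O6 has made 32% of its change in bond order. For the breaking bond, C7-O3 has made 73% of its change in bond order. On the two bonds to C7: at the transition state, C7-O6 is less advanced than C7-O3. Over the set of bonds, the three forming and breaking bonds have made 60% of their change in bond order on average at the transition state, and the calculation gives a synchronicity of 0.76 at the transition state. The charges in the ring come out as a charge of 0.50 e on C2 at the transition state, a charge of -0.66 e on O6 and a charge of 0.16 e on C7. The alcohol oxygen carries a charge of -0.54 e on O3.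

The energies need a convention: barriers are counted from the separate reactants, each as the data set optimised it on its own; unless something else is named they are given in electronic energy, in the gas phase, at B3LYP-D3/TZVP. The RGD1 data set reports no path followed from this saddle point at a DFT level; it assigned the saddle point to this reaction with a trained classifier; the energies, at B3LYP-D3/TZVP, are the set's own, and the bond orders and charges are ours, at B3LYP-D3(BJ)/def2-SVP on the set's geometries. The calculation gives a barrier of 77.1 kcal/mol in electronic energy at B3LYP-D3/TZVP in the gas phase (above the separate reactants, each as the data set optimised it on its own). For the balance between the two sides it gives a reaction energy in electronic energy at B3LYP-D3/TZVP in the gas phase (between the molecules of the two sides, each as the data set optimised it on its own) that comes to 7.4 kcal/mol. For the way back it gives a reverse barrier of 69.7 kcal/mol in electronic energy at B3LYP-D3/TZVP in the gas phase (above the product as the data set optimised it on its own).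

The verdicts can now be placed item by item. On the barrier: the blind forecast of 62.0 kcal/mol for the barrier in electronic energy at B3LYP-D3/TZVP in the gas phase (above the separate reactants, each as the data set optimised it on its own) was 15.1 kcal/mol too low. On the bond from the alcohol oxygen to the amide carbon: the blind forecast of 1.75 Å for O3-C2 at the transition state was 0.21 Å too long. On the bond from the isopropyl carbon to the carbonyl oxygen: the forecast of 2.05 Å for C7-O6 was 0.36 Å too short. On the position of the transition state: the blind forecast that the transition state would be late holds: this is a late transition state.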